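`CC[N+:8](=[CH2:4])[O-:5]` is a nitrone: N8 bears an ethyl group, a formal positive charge and a double bond to the methylene end C4, and it is also bonded to O5, which bears a formal negative charge. C4 carries two hydrogens and has N8 as its one heavy neighbour, and O5 is bonded to N8 alone. C4, N8 and O5 thus make a chain of three atoms with C4 and O5 at its ends. `O=C1OC[CH:2]=[CH:1]1` is a five-membered ring ester with one carbon-carbon double bond, C1-C2, in the ring. C1 stands next to the carbonyl carbon, while C2 stands next to the ring methylene group, which is bonded to the ring oxygen. Each of these two alkene carbons carries one hydrogen. The two ends of the double bond have different neighbours, so the partners can meet in two orientations: C4 on C1 with O5 on C2, or C4 on C2 with O5 on C1.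

The reaction as drawn is `CC[N+:8](=[CH2:4])[O-:5].O=C1OC[CH:2]=[CH:1]1>>CC[N:8]1[CH2:4][C@@H:1]2C(=O)OC[C@@H:2]2[O:5]1`. The labels show the orientation taken here: C4 is bonded to C1, next to the carbonyl carbon, and O5 is bonded to C2. In this step C4-C1 and O5-C2 form, and C4-N8 and C1-C2 each drops to a single bond. N8 and O5 remain joined in the product, and the formal charges on these two atoms are gone. The carbonyl group and the ring oxygen take part in none of the listed bond changes. The product holds a new five-membered ring of N8, C4, C1, C2 and O5, which shares C1 and C2 with the ring ester. C1 and C2 are stereocentres in the product as drawn. At the saddle point the reacting atoms form a ring of five atoms, and the approach of the partners is exo.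

Each number in a solvent rests on single points at the gas-phase geometries, in electronic energy at B3LYP-D3(BJ)/def2-SVP, and is set against the gas phase; the barrier is counted from the complex of the two partners; up to 0.5 kcal/mol counts as about the same. The calculation gives this step a barrier of 13.1 kcal/mol in the gas phase. The conductor-like model lowers the barrier by 0.8 kcal/mol in acetonitrile and lowers it by 0.4 kcal/mol in toluene: the second counts as about the same as in the gas phase. SMD lowers the barrier by 1.3 kcal/mol in acetonitrile and lowers it by 0.7 kcal/mol in toluene. The conductor-like model and SMD lie within 0.5 kcal/mol of each other in the barrier, for each solvent. By charge is meant the IAO charge. The labelled atoms are the alkene carbons C1 and C2 of the ring ester and C4, N8 and O5 of the nitrone, and at them C4-C1 and O5-C2 form while C4-N8 and C1-C2 each drops to a single bond. The labelled atoms bear 0.31 e less charge, whatever its sign, at the transition state than at the reactant end of the path. Of every 100 steps computed alike whose labelled atoms bear over 0.10 e less charge, signs aside, at the transition state, acetonitrile in the conductor-like model lowers the barrier in 31, leaves it about the same in 35 and raises it in 34: this step is one of the 31 with the lower barrier; in SMD acetonitrile lowers this step's barrier.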